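Before any numbers, look at what is drawn: `COC[C@H:8]([CH:9]=[CH2:2])[S:4][C:7]#[N:3]>>COC/[CH:8]=[CH:9]/[CH2:2][N:3]=[C:7]=[S:4]`. C8 is a secondary carbon, and it carries the sulfur S4, a methoxymethyl group and the vinyl group made of C9 and C2. C2 is a methylene end with no substituent. S4 carries the cyano group, with C7 bonded to N3. The drawing asks for these changes: N3-C2 forms and S4-C8 breaks. C9-C2 drops to a single bond, C7-N3 drops to a double bond, C8-C9 rises to a double bond, and C7-S4 rises to a double bond. The reacting atoms S4, C7, N3, C2, C9 and C8 form a ring of six atoms at the transition state.

As drawn, from left to right, this step is a [3,3]-sigmatropic rearrangement of an allylic cyanate or thiocyanate to an isocyanate or isothiocyanate.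

The forecaster reasoned that no pronounced charge separation should be needed. It reasoned that bending the linear thiocyanate unit into the ring should cost real energy. The forecaster expected the secondary carbon at C8 to loosen the sulfur-carbon bond early. That should leave the barrier somewhat below a simple unsubstituted case. For the overall energy, the forecaster argued that the new carbon-nitrogen bond should be stronger than the sulfur-carbon bond lost. The alkene would also move from a terminal to an internal trans position, and that should add further stabilisation. The forecaster concluded that the step should run downhill.

To put figures on this, unless something else is named, barriers are counted from the reactant at its lowest located minimum and given in electronic energy, in the gas phase, at ωB97M-V/def2-TZVP//B3LYP-D3(BJ)/def2-SVP. The calculation arrives at a barrier that comes to 27.7 kcal/mol above the reactant at its lowest located minimum, in electronic energy at ωB97M-V/def2-TZVP//B3LYP-D3(BJ)/def2-SVP in the gas phase. The blind forecast of 26.0 kcal/mol for the barrier in electronic energy above the reactant at its lowest located minimum at ωB97M-V/def2-TZVP//B3LYP-D3(BJ)/def2-SVP in the gas phase came out 1.7 kcal/mol too low, which counts as a hit.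

That is the plain electronic figure, and the same saddle point can be quoted in other currencies. Adding zero-point energy gives a barrier that comes to 27.3 kcal/mol above the reactant at its lowest located minimum, in electronic energy with zero-point energy at ωB97M-V/def2-TZVP//B3LYP-D3(BJ)/def2-SVP in the gas phase. Enthalpy comes in as a barrier that comes to 26.7 kcal/mol above the reactant at its lowest located minimum, in enthalpy at ωB97M-V/def2-TZVP//B3LYP-D3(BJ)/def2-SVP in the gas phase. The harmonic free energy stands at a barrier that comes to 28.5 kcal/mol above the reactant at its lowest located minimum, in free energy (harmonic, 1 atm) at ωB97M-V/def2-TZVP//B3LYP-D3(BJ)/def2-SVP in the gas phase. The treatment of low modes after Grimme gives each vibration an entropy between that of a harmonic oscillator and that of a free rotor, closer to the rotor the softer the vibration, while zero-point energy and enthalpy stay harmonic. With that treatment the free energy is a barrier that comes to 28.1 kcal/mol above the reactant at its lowest located minimum, in free energy (low modes after Grimme, 1 atm) at ωB97M-V/def2-TZVP//B3LYP-D3(BJ)/def2-SVP in the gas phase. On the molar standard state, the harmonic route gives a barrier that comes to 28.5 kcal/mol above the reactant at its lowest located minimum, in free energy (harmonic, 1 M) at ωB97M-V/def2-TZVP//B3LYP-D3(BJ)/def2-SVP in the gas phase. The low-mode route there gives a barrier that comes to 28.1 kcal/mol above the reactant at its lowest located minimum, in free energy (low modes after Grimme, 1 M) at ωB97M-V/def2-TZVP//B3LYP-D3(BJ)/def2-SVP in the gas phase.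

The count can also start from the end of the path itself. From there the calculation has a barrier that comes to 27.7 kcal/mol above the minimum at the reactant end of the path, in electronic energy at ωB97M-V/def2-TZVP//B3LYP-D3(BJ)/def2-SVP in the gas phase.

Now to where the step leads. The step ends with a reaction energy that comes to -4.0 kcal/mol between the minima at the two ends of the path, in electronic energy at ωB97M-V/def2-TZVP//B3LYP-D3(BJ)/def2-SVP in the gas phase. The calculation also shows a reaction energy that comes to -4.2 kcal/mol between the reactant and the product, each at its lowest located minimum, in electronic energy at ωB97M-V/def2-TZVP//B3LYP-D3(BJ)/def2-SVP in the gas phase. Next comes a reaction energy that comes to -12.2 kcal/mol between the minima at the two ends of the path, in electronic energy at B3LYP-D3(BJ)/def2-SVP in the gas phase. The blind forecast of -12.0 kcal/mol for the reaction energy in electronic energy between the reactant and the product, each at its lowest located minimum at ωB97M-V/def2-TZVP//B3LYP-D3(BJ)/def2-SVP in the gas phase came out 7.8 kcal/mol too low.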